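Which bonds are made and broken in the step `ClC=[C:9]=[O:7].CO[CH:6]=[C:1]=O>>CO[C@@H:6]1/[C:9](=C/Cl)[O:7][C:1]1=O`, and how high is its barrier in each setting of the calculation?

Two new bonds are needed: C6-C9 forms and C1-O7 forms. No bond breaks outright; instead, C6-C1 drops to a single bond and C9-O7 drops to a single bond.

Now the partners, one at a time. The first, `ClC=[C:9]=[O:7]`, is chloroketene: C9 is doubly bonded to O7 on one side and, on the other, to a carbon that bears chlorine and hydrogen. The second, `CO[CH:6]=[C:1]=O`, is methoxyketene: C6 bears a methoxy group and a hydrogen and is doubly bonded to C1, and C1 is doubly bonded to an unlabelled oxygen. Each partner therefore has two double bonds meeting at one carbon, C9 in chloroketene and C1 in methoxyketene. Each gives up one of the two: the one to O7 at C9, and the one to C6 at C1. The other double bond of each partner stands unchanged in the product, as the carbon-carbon double bond at C9 and the carbonyl group at C1.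

The product `CO[C@H]1C(=O)O/C1=C\Cl` holds a four-membered ring of three carbons and one oxygen. Tracing the connections in `CO[C@@H:6]1/[C:9](=C/Cl)[O:7][C:1]1=O`, C6 is bonded to C9, C9 to O7, O7 to C1, and C1 to C6. C1 keeps its carbonyl oxygen, and with O7 attached the group is a cyclic ester. C9 carries the chlorine-bearing carbon outside the ring through its double bond. C6 now has four different substituents, namely methoxy, hydrogen, C9 and C1, and is a stereocentre as drawn.

What remains is the height of the saddle point between the complex of the two ketenes and this product.

No structure was relaxed in a solvent: each number there rests on single points at the gas-phase geometries and is set against the gas phase; energies are electronic, at B3LYP-D3(BJ)/def2-SVP, the barrier counted from the complex of the two partners; 0.5 kcal/mol or less counts as about the same.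

For this saddle point the calculation finds a barrier of 12.4 kcal/mol in the gas phase.

With the conductor-like model, acetonitrile lowers the barrier by 4.5 kcal/mol; toluene lowers it by 2.4 kcal/mol.

With SMD, acetonitrile lowers the barrier by 5.0 kcal/mol; toluene lowers it by 2.4 kcal/mol.

For each solvent the two continuum models, the conductor-like one and SMD, give barriers within 0.5 kcal/mol of each other.

The charges are IAO charges.

The labelled atoms are, as drawn, C6 and C1 of methoxyketene and C9 and O7 of chloroketene; at them C6-C9 forms, C1-O7 forms, C6-C1 drops to a single bond and C9-O7 drops to a single bond.

At the transition state the labelled atoms bear about as much charge, signs aside, as at the reactant end of the path.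

In every 100 steps computed alike whose labelled atoms bear about as much charge, signs aside, at the transition state, acetonitrile in the conductor-like model lowers the barrier in 55, raises it in 12 and leaves it about the same in 33: this step belongs to the 55 with the lower barrier; in SMD acetonitrile lowers this step's barrier.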